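In `CS[C:4](=[S:1])[O:5][c:3]1cccc(-c2cccc(C#N)c2)c1>>CS[C:4]([S:1][c:3]1cccc(-c2cccc(C#N)c2)c1)=[O:5]`, C3-S1 has to be made and C3-O5 has to be broken. As drawn, from left to right, this step is a 1,3 shift of an aryl group from oxygen to sulfur in O-aryl thiono compounds. The reactant is built around C4, a carbon with three neighbours: S1 by a double bond, O5 by a single bond, and the sulfur of a methylthio group by a single bond. S1 is terminal, with C4 as its sole partner. O5 has two neighbours, C4 and C3, and links the thiocarbonyl carbon to the aromatic ring. C3 is a carbon of a benzene ring, flanked by two ring carbons that each bear hydrogen, and O5 is the substituent it holds outside the ring. The reacting atoms form an open chain, with C3 at one end, then O5 and C4, and S1 at the other end. At the ring position meta to C3 stands a second benzene ring, attached through a single carbon-carbon bond. That second ring carries a cyano group meta to the link between the two rings. In the product, C3 bears S1 in place of O5, and S1 now links C4 to the ring. O5-C4 rises to a double bond and C4-S1 drops to a single bond, which leaves O5 terminal and makes C4 a carbonyl carbon. Both barriers are electronic energies in the gas phase, counted from the reactant at its lowest located minimum, on geometries from B3LYP-D3(BJ)/def2-SVP. At M06-2X/def2-TZVP this step's barrier is 44.0 kcal/mol, at ωB97M-V/def2-TZVP 41.4 kcal/mol: a move by -2.6 kcal/mol. Computed alike, 253 steps of its class show a median move of -2.6 kcal/mol; between -2.8 kcal/mol and -2.4 kcal/mol fall eight of ten moves: this step lies inside that span. The barrier at ωB97M-V/def2-TZVP of a next step computed alike is estimated by its barrier at M06-2X/def2-TZVP with the class's median added, give or take 0.2 kcal/mol: eight of ten or more of the counted steps lay inside. With nothing added this step's barriers at M06-2X/def2-TZVP and at ωB97M-V/def2-TZVP lie 2.6 kcal/mol apart; the sum with the median is 41.4 kcal/mol, 0.0 kcal/mol the distance left: within the allowance. This step belongs to the 253 steps counted.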